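Notes to self on this one. The forecaster could see the structures, the bonds that change, the level, the medium and what was asked; it could see no number from the calculation.

The reaction as drawn: `O[C@H]1[C@@H](O[C@@H](C)[C@H](O)[C@H]1O)OC(C)([C@@H]1CC[C@]2(C)[C@H]([C@:4](C)([CH2:6]CC2)[O:1][C:2](C)=[O:3])C1)C>>C[C:2](=[O:1])[OH:3].CC(C)([C@H]1C[C@H]2[C:4](C)=[CH:6]CC[C@]2(C)CC1)O[C@H]1[C@@H]([C@@H]([C@@H](O)[C@@H](O1)C)O)O`. The reaction is a loss of acetic acid from an acetate.

Reading the drawing: in the reactant, O1 joins the acetyl carbon C2 to C4, a ring carbon that also bears a methyl group and stands next to the ring methylene C6. O3 is the carbonyl oxygen on C2, and H6 is on C6. Across the arrow, O3-H6 forms, O1-C4 breaks and C6-H6 breaks. C2-O3 turns into a single bond, C2-O1 turns into a double bond and C4-C6 becomes a double bond. The products are acetic acid and a ring alkene.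

The forecaster pictured one concerted step, with O3 taking H6 from C6. It reasoned that tertiary C4 could carry substantial positive charge. The transition state should then be ion-pair-like, with the departing acetate group gaining negative charge. The two oxygens of that group should become nearly equivalent, and O3 should then be basic enough to pull the proton. The forecaster reasoned that tertiary C4 would make this loss of acetic acid much easier than at a primary carbon. The alkyl groups should stabilise the developing cation. The forecaster judged that the free energy correction would be small and would lower the barrier only a little relative to the electronic one. The forecaster expected H6 to sit somewhat closer to carbon, with C6-H6 stretched by a good margin and O3-H6 nearly formed.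

Now the calculation. Both geometries and energies stem from a neural network potential named OrbMol v2. The potential aims to copy ωB97M-V with def2-TZVPD. Each electronic energy carries a correction from a small network taught on like steps at the potential's target DFT level. Values are gas-phase free energy (298 K, 1 atm, low modes after Grimme), measured from the minimum at the start of the path.

For this step the computation yields an activation barrier of 38.6 kcal/mol. The blind forecast of 37.0 kcal/mol for the barrier lay 1.6 kcal/mol too low. The overall balance of the step is a reaction energy of 3.5 kcal/mol between the minima at either end, the products lying together as one complex. A single starting conformer lies behind the barrier.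

Next, the bonds at the transition state. GFN2-xTB gave the Wiberg bond orders. The three bonds on the list of those that form or break show a C6-H6 bond order of 0.57 in the transition structure, an O3-H6 bond order of 0.24 and an O1-C4 bond order of 0.21. Around C2 the transition state has a C2-O3 bond order of 1.43 and a C2-O1 bond order of 1.49, and the ring shows a C4-C6 bond order of 1.31.

Lengths now, beginning with the bond to the ester oxygen. The optimised reactant has O1-C4 of length 1.46 Å in the path's first minimum, and the saddle point has an O1-C4 length of 2.21 Å in the transition state.

Take C6-H6 next. The reactant has a C6-H6 length of 1.09 Å in the path's first minimum, and the saddle point has C6-H6 measuring 1.22 Å in the transition structure. The guess of 1.28 Å for C6-H6 proved 0.06 Å too long.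

Then the bond that H6 makes to oxygen. The acetic acid has O3-H6 of length 0.98 Å at the path's end, and the saddle point has O3-H6 measuring 1.46 Å at the transition state. The forecast of 1.34 Å for O3-H6 turned out 0.12 Å too short. The correction enters the electronic energy only, and the thermal terms are the potential's own.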